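`Fc1cc(F)cc(/[CH:1]=[S+:9]/[O-:2])c1.CS[CH:3]=[CH2:6]`

Groups first, straight off the drawing: on the sulfine, C1 bears one hydrogen and a phenyl ring with a fluorine at each meta position; on the alkene, C3 bears one hydrogen and the methylthio group, and C6 is a methylene end. The step as drawn: `Fc1cc(F)cc(/[CH:1]=[S+:9]/[O-:2])c1.CS[CH:3]=[CH2:6]>>CS[C@@H:3]1[C@@H:1](c2cc(F)cc(F)c2)[S:9][O:2][CH2:6]1`. The step drawn here, read from left to right, is a 1,3-dipolar cycloaddition of a sulfine (a thiocarbonyl oxide) to an alkene. This sulfine has two forms, and this step starts from the one with the larger group on carbon across from the oxygen; its barrier and reaction energy count from that form alone.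

In the sulfine, the atoms C1, S9 and O2 form a chain with S9 in the middle, a double bond from C1 to S9, a formal plus charge on S9 and a formal minus charge on O2. The alkene supplies two carbons, C3 and C6, joined by its double bond. Two bonds form: C1-C3 ties the aryl-bearing carbon of the sulfine to the sulfur-bearing carbon of the alkene, and O2-C6 ties the sulfine oxygen to the methylene end. C1-S9 drops to a single bond, and C3-C6 drops to a single bond. At the saddle point the reacting atoms form a ring of five atoms, and the shape is exo, with the methylthio group as the reference group. The product is a neutral five-membered ring with a sulfur-oxygen bond in it. C1 and C3 are now stereocentres, and C6 now bears O2.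

B3LYP-D3(BJ)/def2-SVP, gas phase, for energies, geometries and harmonic frequencies alike; in this class two molecules meet at the saddle point, and both barriers count from the separated molecules. The zero-point energy is the vibrational energy left at absolute zero; the saddle point's share less the starting point's is added to the electronic barrier. A correction of +1.6 kcal/mol leads from this step's barrier of 9.0 kcal/mol in electronic energy to 10.6 kcal/mol with zero-point energy. Counted over 491 of the class's steps, the correction has a median of +1.5 kcal/mol; the middle four fifths reach from +1.3 kcal/mol to +1.8 kcal/mol; the step told here lies inside that range. With only the electronic barrier of a further step in hand: add 1.5 kcal/mol, keep 0.3 kcal/mol as margin; at least four of five counted steps lay inside. On this step the rule predicts 10.5 kcal/mol, the calculation finds 10.6 kcal/mol, 0.1 kcal/mol away, inside the margin. The def2-SVP basis is too small for the bonds of oxidised sulfur. This step's electronic barrier is better taken from ωB97M-V/def2-TZVP, which on the same geometries gives 21.3 kcal/mol.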